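Look at this step with me: `[H]/N=[CH:2]/[CH2:3]/[C:4](N)=[N:6]/N>>[H]/N=[CH:2]/[N:6](N)[C:4](N)=[CH2:3]`. The forecaster's first thought was that C2 would migrate with its imine nitrogen from C3 to N6.

What can you read off the drawing yourself? The C2-N6 bond forms and the C3-C2 bond breaks, while C3-C4 rises to a double bond and C4-N6 drops to a single bond. Only one molecule takes part. C2, C3, C4 and N6 are the reacting atoms, and at the transition state they form a ring of four atoms.

So how hard should this be? The forecaster reasoned that a thermal shift of this kind would be orbitally disfavoured. It thought the cyclic arrangement of four atoms would cost energy as well. It expected some relief from the imine pi system on C2, which could interact with both ends of the shift. The amino groups on C4 and N6 should help too, and they should make N6 a good nucleophilic end. It also expected the departing C3 to be stabilised by conjugation into the forming C3-C4 double bond. Still, the forecaster judged that breaking a carbon-carbon single bond to a poor leaving group would remain costly.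

And what should the top of the climb look like? The forecaster reasoned that the step would trade a carbon-carbon single bond and a carbon-nitrogen double bond for a carbon-nitrogen single bond and a carbon-carbon double bond. It concluded that the step should be roughly thermoneutral and that the transition state should be central. It reasoned that the four-centre geometry would keep both partial bonds long and comparable. It also expected the forming carbon-nitrogen bond to be slightly shorter than the breaking carbon-carbon bond on account of the smaller nitrogen atom.

Now to the calculation. How high is the climb? Barriers are counted from the minimum at the reactant end of the path; unless something else is named they are given in electronic energy, in the gas phase, at ωB97M-V/def2-TZVP//B3LYP-D3(BJ)/def2-SVP. In the calculation, the barrier in electronic energy above the minimum at the reactant end of the path in the gas phase, always with the saddle point and the minima on both sides as optimised at B3LYP-D3(BJ)/def2-SVP, comes to 50.9 kcal/mol at B3LYP-D3(BJ)/def2-SVP, 51.7 kcal/mol at M06-2X/def2-TZVP and 51.4 kcal/mol at ωB97M-V/def2-TZVP. The blind forecast of 50.0 kcal/mol for the barrier in electronic energy above the minimum at the reactant end of the path at ωB97M-V/def2-TZVP//B3LYP-D3(BJ)/def2-SVP in the gas phase came out 1.4 kcal/mol too low, which counts as a hit.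

Next, the structure at the top of the climb. It carries a single imaginary frequency of 332i cm-1. What does that motion stretch? C2-N6 makes up 17% of the stretching of the two forming and breaking bonds in the imaginary mode, and C3-C2 makes up 83% of the stretching of the two forming and breaking bonds in the imaginary mode.

Take the bond that forms. The optimised geometries have C2-N6 at 1.38 Å at the product end of the path and C2-N6 at 1.55 Å at the transition state. The forecast of 1.95 Å for C2-N6 came out 0.40 Å too long.

And the bond that breaks? Here you find C3-C2 at 1.50 Å at the reactant end of the path and C3-C2 at 1.78 Å at the transition state. The forecast of 2.05 Å for C3-C2 came out 0.27 Å too long.

Now you can ask about the look of the whole arrangement. By bond order is meant the Wiberg bond order in the IAO basis, by charge the IAO charge, at B3LYP-D3(BJ)/def2-SVP. The computed structure has a C2-N6 bond order of 0.77 at the transition state and a C3-C2 bond order of 0.69. The two remaining bonds of the ring come to a C3-C4 bond order of 1.06 and a C4-N6 bond order of 1.45.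

How far has each bond come? C2-N6 has made 66% of its change in bond order, and C3-C2 has made 32% of its change in bond order. Along the path C2-N6 changes before C3-C2, and along the path the bonds change in one stage. The two forming and breaking bonds have made 49% of their change in bond order on average at the transition state. The blind forecast that the transition state would be central holds: this is a central transition state.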